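`O=c1o[cH:1][cH:8][cH:9][cH:6]1.CS(=O)(=O)/[CH:5]=[CH:2]/C>>CS(=O)(=O)[C@H:5]1[C@@H:6]2C(=O)O[C@@H:1]([CH:8]=[CH:9]2)[C@@H:2]1C`

`O=c1o[cH:1][cH:8][cH:9][cH:6]1.C/[CH:2]=[CH:5]/C(F)(F)F>>C[C@@H:2]1[C@@H:1]2OC(=O)[C@@H:6]([CH:9]=[CH:8]2)[C@H:5]1C(F)(F)F`

One class holds both reactions shown: taken from left to right as drawn, either one is a Diels-Alder reaction of a 2-pyrone with an alkene.

Both reactions start from the same pyrone, whose ring oxygen is bonded to C1 and whose carbonyl carbon is bonded to C6, and the partner in each is an alkene with the double bond C5-C2 and a methyl group on C2. The right-hand side of each reaction is one bridged molecule. Two bonds are new there, C6-C5 and C1-C2, and no bond between two atoms is lost. C8-C1, C6-C9 and C5-C2 each drop to a single bond, and C9-C8 rises to a double bond. C1 and C6 become bridgehead atoms, joined by the ester unit, by C9-C8 and by the new path through C2 and C5. The one group that is changed stands on C5: a methylsulfonyl group, bonded through sulfur, in the methylsulfonyl member, and a trifluoromethyl group, bonded through carbon, in the trifluoromethyl member. On the left-hand side this group is attached to an alkene carbon, an atom whose bonds change. On the right-hand side it remains on C5, now a saturated ring carbon, and C6 and C2 are its neighbours in the ring.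

Right-hand side less left-hand side, taken between the separate, relaxed molecules of the two sides: that is either member's reaction energy; gas phase and electronic energy are common to the four reaction energies; the structures of reactants and products were optimised once, at B3LYP-D3(BJ)/def2-SVP, and both levels use them; lower means further towards the negative; at 1.0 kcal/mol or less apart, two reaction energies are too close to call.

Taken at B3LYP-D3(BJ)/def2-SVP, the reaction energy is -29.1 kcal/mol in the methylsulfonyl member's case and -27.2 kcal/mol in the trifluoromethyl member's; the difference comes to 1.9 kcal/mol, and the lower value belongs to the methylsulfonyl member.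

At ωB97M-V/def2-TZVP, -30.8 kcal/mol is computed as the reaction energy of the methylsulfonyl member, -31.1 kcal/mol as that of the trifluoromethyl member; with a difference of 0.3 kcal/mol no lower member is named.

The difference, the trifluoromethyl member's reaction energy less the methylsulfonyl member's, is itself a reaction energy: that of a formal exchange, the trifluoromethyl member's reaction run forwards and the methylsulfonyl member's run backwards.

From B3LYP-D3(BJ)/def2-SVP to ωB97M-V/def2-TZVP, -1.7 kcal/mol is the shift of the methylsulfonyl member's reaction energy and -3.9 kcal/mol that of the trifluoromethyl member's; the difference was +1.9 kcal/mol and becomes -0.3 kcal/mol: a change of 2.2 kcal/mol.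

For 168 counted pairs from 123 reactions of the class, a reaction energy shifts by 5.1 kcal/mol in the median, a difference by 0.6 kcal/mol (sizes only); eight in ten differences change by 1.3 kcal/mol at most; of 118 pairs with a lower member at B3LYP-D3(BJ)/def2-SVP, that member is still the lower at ωB97M-V/def2-TZVP in 94, the other one in none, and the call is too close in 24; this pair is one of the pairs counted for the class.

Given a further pair from this class, take the difference at ωB97M-V/def2-TZVP to be its value at B3LYP-D3(BJ)/def2-SVP: within 1.3 kcal/mol of that value eight times out of ten; in 94 of the 118 ranked pairs the lower member stays the same; a difference changes by 0.6 kcal/mol in the median, a reaction energy on its own shifts by 5.1 kcal/mol: at least twice as much; the 1.3 kcal/mol reflects how the differences scatter, not how accurate either level is.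

The rule, applied to this pair, misses by 2.2 kcal/mol, outside the 1.3 kcal/mol allowed; and a ranking is possible at B3LYP-D3(BJ)/def2-SVP (the methylsulfonyl member lower) but not at ωB97M-V/def2-TZVP.

How often such an estimate holds was counted on some computed cases of the class; for further cases it may hold less often.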